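The first partner, `C[c:4]1[cH:2][cH:5]c(=O)o[cH:8]1`, is a six-membered ring holding one ring oxygen and one carbonyl carbon. C8 stands next to the ring oxygen and C5 next to the carbonyl carbon. Between them lie C4, which bears a methyl group, and C2, which bears a hydrogen. The second partner, `C[C:3]#[C:1]OC`, is an alkyne: C1 carries a methoxy group and C3 a methyl group. With labels the step is `C[c:4]1[cH:2][cH:5]c(=O)o[cH:8]1.CO[C:1]#[C:3]C>>CO[C:1]1=[C:3](C)[C@H:5]2C(=O)O[C@@H:8]1[C:4](C)=[CH:2]2`. Two bonds form, C5-C3 and C8-C1, so a new six-membered ring closes and the lactone unit becomes a bridge across it. In the drawn product, C3-C1 drops to a double bond.

From the structures one would expect a cycloaddition in which the four ring carbons meet the two alkyne carbons. The forecaster reasoned that the methoxy group leaves C1 as the electrophilic end of the alkyne. It mistook C8 for the nucleophilic end of the four-carbon unit, though in this ring C8 is the electrophilic end and C5 the nucleophilic one. The forecaster concluded that C8-C1 would therefore change before C5-C3. It thought that the methyl group on C3 would hold back the closure of C5-C3. The forecaster argued that bending the linear alkyne should cost energy, and that the polarity of both partners should give part of it back. It expected a transition state midway along the path, with both new bonds partly made. The forecaster pictured one stage with no intermediate.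

Two conventions come before the numbers. For the energies, barriers are counted from the complex of the two partners; unless something else is named they are given in electronic energy, in the gas phase, at B3LYP-D3(BJ)/def2-SVP. For the bonds, the bond orders are of Wiberg's kind, in the IAO basis and the charges are IAO charges.

The path is followed from the reactant end, and the two new contacts are what to look at near the start of the stretch: 3% into the stretch of the path in which the bonds change, the electronic energy at B3LYP-D3(BJ)/def2-SVP in the gas phase stands at 15.6 kcal/mol above the complex of the two partners; C5-C3 is 2.88 Å long (bond order 0.04), C8-C1 is 2.41 Å long (0.09). The next question is where the top of the profile lies. In the calculation, the transition state comes at 30% of the stretch of the path in which the bonds change. At that place, C8-C1 is further along than C5-C3 at the transition state. The climb comes out as a 24.6 kcal/mol barrier in electronic energy above the complex of the two partners at B3LYP-D3(BJ)/def2-SVP in the gas phase. On the same geometries, the second level gives a 27.8 kcal/mol barrier in electronic energy above the complex of the two partners at ωB97M-V/def2-TZVP//B3LYP-D3(BJ)/def2-SVP in the gas phase. On the height, the blind forecast of 22.0 kcal/mol for the barrier in electronic energy above the complex of the two partners at B3LYP-D3(BJ)/def2-SVP in the gas phase was 2.6 kcal/mol too low. The blind forecast that the transition state would be central does not hold: judged by how far the bond changes have come, the transition state is early.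

How do the two new bonds share the stretch? For the contact at the carbon next to the ring oxygen, C8-C1 reaches half of its change at 32% of the stretch of the path in which the bonds change. For the other contact, C5-C3 reaches half of its change at 58% of that stretch. Now the sequence: the blind forecast that C8-C1 would change before C5-C3 along the path holds: along the path C8-C1 changes before C5-C3.

Beyond the top, the thing to look at is the contact at C5. The computed path has this point toward the product end: 75% into the stretch of the path in which the bonds change, the electronic energy at B3LYP-D3(BJ)/def2-SVP in the gas phase stands at 2.7 kcal/mol above the complex of the two partners; C5-C3 is 2.07 Å long (bond order 0.66), C8-C1 is 1.56 Å long (0.90). As to the form of the profile, the blind forecast that the path would run in one stage holds: the path runs in one stage.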